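`C[C:5](C)=[N+:8]=[N-:3].COC(=O)C[C:7]#[CH:2]`

The ring in which the bonds change holds five atoms at the saddle point, C5, N8, N3, C7 and C2, and they belong to this step: `C[C:5](C)=[N+:8]=[N-:3].COC(=O)C[C:7]#[CH:2]>>COC(=O)C[C:7]1=[CH:2][C:5](C)(C)[N:8]=[N:3]1`. The step drawn here, read from left to right, is a 1,3-dipolar cycloaddition of a diazo compound to an alkyne.

What can be read from the drawing alone? In the diazo compound, C5 carries two methyl groups and N3 is the terminal nitrogen. In the alkyne, C2 is the end that carries hydrogen, and C7 carries the methylene group that leads to the ester group. Two bonds form, C5-C2 and N3-C7. The triple bond C2-C7 drops to a double bond, and C5-N8 drops to a single bond.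

None of this tells us the height of the barrier, and a barrier belongs to a level. So what has to be known? Where were the structures found, and what does each level give for them? The saddle point and the minima on both sides were optimised at B3LYP-D3(BJ)/def2-SVP, and each further level is a single point on those structures. Unless something else is named, barriers are counted from the separated molecules and given in electronic energy, in the gas phase, at B3LYP-D3(BJ)/def2-SVP. The path to the ring has an 8.9 kcal/mol barrier above the separated molecules, in electronic energy at B3LYP-D3(BJ)/def2-SVP in the gas phase.

Is that figure a property of the step alone, or also of the level? A first single point comes to a 14.0 kcal/mol barrier above the separated molecules, in electronic energy at B3LYP/6-31G(d)//B3LYP-D3(BJ)/def2-SVP in the gas phase. A second basis set brings a 15.4 kcal/mol barrier above the separated molecules, in electronic energy at B3LYP/def2-SVP//B3LYP-D3(BJ)/def2-SVP in the gas phase. Another functional, with its own basis set, brings a 9.5 kcal/mol barrier above the separated molecules, in electronic energy at PBE0-D3(BJ)/def2-TZVP//B3LYP-D3(BJ)/def2-SVP in the gas phase. The fourth single point comes to a 12.0 kcal/mol barrier above the separated molecules, in electronic energy at ωB97X-D/6-311+G(d,p)//B3LYP-D3(BJ)/def2-SVP in the gas phase.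

What about the two ends of the step? The geometry's own level assigns a -58.9 kcal/mol reaction energy between the separate, relaxed molecules of the two sides, in electronic energy at B3LYP-D3(BJ)/def2-SVP in the gas phase. The first single point assigns a -55.7 kcal/mol reaction energy between the separate, relaxed molecules of the two sides, in electronic energy at B3LYP/6-31G(d)//B3LYP-D3(BJ)/def2-SVP in the gas phase. The second brings a -52.1 kcal/mol reaction energy between the separate, relaxed molecules of the two sides, in electronic energy at B3LYP/def2-SVP//B3LYP-D3(BJ)/def2-SVP in the gas phase. The third brings a -64.2 kcal/mol reaction energy between the separate, relaxed molecules of the two sides, in electronic energy at PBE0-D3(BJ)/def2-TZVP//B3LYP-D3(BJ)/def2-SVP in the gas phase. The fourth brings a -62.6 kcal/mol reaction energy between the separate, relaxed molecules of the two sides, in electronic energy at ωB97X-D/6-311+G(d,p)//B3LYP-D3(BJ)/def2-SVP in the gas phase.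

How far does each barrier stand from the one at the geometry's own level? Taking the levels in the same order, with B3LYP-D3(BJ)/def2-SVP as the reference, B3LYP/6-31G(d)//B3LYP-D3(BJ)/def2-SVP gives a barrier, counted from the separated molecules, that is 5.1 kcal/mol higher, in electronic energy in the gas phase. For the second basis set, the answer is plain: with B3LYP-D3(BJ)/def2-SVP as the reference, B3LYP/def2-SVP//B3LYP-D3(BJ)/def2-SVP gives a barrier, counted from the separated molecules, that is 6.5 kcal/mol higher, in electronic energy in the gas phase. Turning to the third single point, with B3LYP-D3(BJ)/def2-SVP as the reference, PBE0-D3(BJ)/def2-TZVP//B3LYP-D3(BJ)/def2-SVP moves the barrier, counted from the separated molecules, by no more than 0.6 kcal/mol, in electronic energy in the gas phase: the two values count as about the same. Finally, with B3LYP-D3(BJ)/def2-SVP as the reference, ωB97X-D/6-311+G(d,p)//B3LYP-D3(BJ)/def2-SVP gives a barrier, counted from the separated molecules, that is 3.1 kcal/mol higher, in electronic energy in the gas phase.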